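`C[N:2]([CH2:1][CH:6]=[CH2:8])[C:9](CC#N)=[CH2:3]`

Start with the ring, everybody: at the transition state the reacting atoms form a ring of six atoms, N2, C1, C6, C8, C3 and C9, and its shape is a boat. Here is the step those atoms belong to: `C[N:2]([CH2:1][CH:6]=[CH2:8])[C:9](CC#N)=[CH2:3]>>C/[N:2]=[C:9](/CC#N)[CH2:3][CH2:8][CH:6]=[CH2:1]`.

What do you have on the left? A nitrogen, N2, with three groups on it. One is a methyl group, and it plays no part in the bond changes. The second is a chain of three carbons, C1, C6 and C8, with N2 on C1 and a double bond between C6 and C8. The third is C9, which has a double bond to the methylene end C3 and also carries a methylene with the cyano group on it.

Now how do those two double bonds stand to each other? Walk along the atoms from C8: C8, C6, C1, N2, C9, C3. That is six atoms in a row with a double bond at each end, and N2-C1 is the bond in the middle. The two end atoms, C8 and C3, are both methylene carbons.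

What has to change to reach the right side? C3-C8 forms, a new carbon-carbon bond between those two ends. N2-C1 breaks, and the chain leaves the nitrogen. The double bonds change places as well: C9-N2 rises to a double bond and C1-C6 rises to a double bond, while C3-C9 drops to a single bond and C6-C8 drops to a single bond.

And what do you get? On the right, N2 holds its methyl group and a double bond to C9. The chain now hangs on carbon: C8 is joined to C3, and C1 is the methylene end of a new terminal double bond with C6. C9 still carries the methylene with the cyano group.

How high is the barrier for this change of bonds?

No structure was relaxed in a solvent: each number there rests on single points at the gas-phase geometries and is set against the gas phase; energies are electronic, at B3LYP-D3(BJ)/def2-SVP, the barrier counted from the minimum at the reactant end of the path; 0.5 kcal/mol or less counts as about the same. In the calculation this step has a barrier of 39.7 kcal/mol in the gas phase. For acetonitrile, the conductor-like model leaves the barrier unchanged to the tenth of a kcal/mol; SMD raises it by 0.3 kcal/mol: both count as about the same as in the gas phase. For toluene, the conductor-like model lowers the barrier by 0.1 kcal/mol; SMD raises it by 0.2 kcal/mol: both count as about the same as in the gas phase. In the conductor-like model the barrier comes out about the same in acetonitrile and in toluene: 0.1 kcal/mol apart. The cyano group stands outside the bonds that change, on the methylene attached to C9. By charge is meant the IAO charge. As drawn, the labelled atoms are N2, the chain carbons C1, C6 and C8, and the carbons C9 and C3, and at them C3-C8 forms, N2-C1 breaks, C9-N2 and C1-C6 rise to double bonds, and C3-C9 and C6-C8 drop to single bonds. Signs aside, the labelled atoms bear about as much charge at the transition state as at the reactant end of the path. Take 100 steps computed alike whose labelled atoms bear about as much charge, signs aside, at the transition state: acetonitrile in the conductor-like model lowers the barrier in 48 of them, leaves it about the same in 35 and raises it in 17; this step is among the 35 with about the same barrier; in SMD acetonitrile leaves this step's barrier about the same.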